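What does the calculation tell us about the barrier of `CC(O)[NH:7][O:1][CH3:6]>>C[C@H](O)[N@@H+:7]([O-:1])[CH3:6]`, and how much does that barrier depend on the method used?

The bond C6-N7 has to form and the bond C6-O1 has to break. In this step, as in every member of its class, a carbon-nitrogen bond forms and a carbon-oxygen bond breaks; the members are steps that start from one molecule, all from two public data sets and recomputed here. For the class it counts which bonds change and which of them share an atom, nothing else in the molecule; no member has more than 10 non-hydrogen atoms.

Start with the reactant, an open chain with no ring. C6 is a methyl carbon: it bears three hydrogens, and its fourth bond goes to O1. O1 has two neighbours, C6 and N7, and carries no formal charge. N7 has three neighbours: O1, one hydrogen and a carbon without a label. That unlabelled carbon bears a hydroxyl group, a methyl group and one hydrogen. The reactant is drawn neutral, with no configuration marked at any atom.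

C6 starts on O1 and ends on the neighbouring atom N7. In the product, N7 bears four substituents, C6 being the new one, and carries a formal positive charge. O1 has N7 as its sole neighbour and carries a formal negative charge. The product as a whole is neutral, and its drawing marks a configuration at N7 and at the carbon with the hydroxyl group.

The geometries come from B3LYP-D3(BJ)/def2-SVP; the barriers, electronic energies in the gas phase, count from the minimum at the reactant end of the path. Between M06-2X/def2-TZVP and ωB97M-V/def2-TZVP this step's barrier moves by -2.7 kcal/mol: from 77.0 kcal/mol to 74.3 kcal/mol. The class's own record, 120 steps computed alike: a median move of -2.3 kcal/mol, eight of ten from -3.1 kcal/mol to -0.2 kcal/mol: this step lies inside that span. The barrier at ωB97M-V/def2-TZVP of a next step computed alike is estimated by its barrier at M06-2X/def2-TZVP with the class's median added, give or take 2.1 kcal/mol: of the steps counted, eight of ten or more bear that out. This step itself: 77.0 kcal/mol at M06-2X/def2-TZVP against 74.3 kcal/mol at ωB97M-V/def2-TZVP, 2.7 kcal/mol apart; with the median added 74.7 kcal/mol, 0.4 kcal/mol apart: within the allowance. This step is one of the 120 steps counted.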